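All four paths share one pair of molecules and one kind of event. One molecule is `C/[CH:6]=[CH:7]/[CH:8]=[CH:3]/CO`. Its diene runs C6, C7, C8, C3, with double bonds at C6-C7 and C8-C3. C6 carries the methyl group, and C3 carries the hydroxymethyl group. The other molecule is `O=C1OC[CH:4]=[CH:2]1`, a five-membered ring with its carbon-carbon double bond at C2-C4. C2 is joined to the carbonyl carbon. C4 is joined to the ring's methylene carbon. In every path two new bonds form, one at each end of the diene. C6-C7 and C8-C3 each drop to a single bond. C7-C8 rises to a double bond. C2-C4 drops to a single bond. At the transition state the reacting atoms form a ring of six atoms.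

Now the fork. There are two pairings, and each pairing goes by two names. Path 1 and path 2 form C6-C2 and C3-C4. Path 3 and path 4 form C6-C4 and C3-C2. Path 1 and path 3 are endo. Path 2 and path 4 are exo. Drawn out, path 2 is `C/[CH:6]=[CH:7]/[CH:8]=[CH:3]/CO.O=C1OC[CH:4]=[CH:2]1>>C[C@H:6]1[CH:7]=[CH:8][C@@H:3](CO)[C@@H:4]2COC(=O)[C@H:2]12`. Path 4 ends in `C[C@H]1C=C[C@@H](CO)[C@@H]2C(=O)OC[C@@H]21`, path 1 in `C[C@@H]1C=C[C@H](CO)[C@@H]2COC(=O)[C@@H]21`, and path 3 in `C[C@H]1C=C[C@@H](CO)[C@H]2C(=O)OC[C@H]21`.

Which pairing has the lower barrier? Within a pairing, what do endo and exo do to it? How far have the new bonds come at each saddle point?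

I need a measure for that last question: the bond orders are of Wiberg's kind, in the IAO basis, at B3LYP-D3(BJ)/def2-SVP.

I start with path 2, the exo path of its pairing. Its saddle point has 2.35 Å for C6-C2 and 2.15 Å for C3-C4 at the transition state of path 2. C6-C2 has covered 30% of the way to its product bond order. Beside that, C3-C4 has covered 42% of the way to its product bond order.

Now path 4, exo as well, with the other pairing. Its optimised saddle point has 2.16 Å for C6-C4 and 2.35 Å for C3-C2 at the transition state of path 4. C6-C4 has covered 41% of the way to its product bond order. Beside that, C3-C2 has covered 31% of the way to its product bond order.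

Path 1 comes next, endo, with the pairing of path 2. I read 2.36 Å for C6-C2 and 2.11 Å for C3-C4 at the transition state of path 1. C6-C2 has covered 30% of the way to its product bond order. Beside that, C3-C4 has covered 43% of the way to its product bond order.

Path 3 remains, endo, with the pairing of path 4. I read 2.12 Å for C6-C4 and 2.34 Å for C3-C2 at the transition state of path 3. C6-C4 has covered 43% of the way to its product bond order. Beside that, C3-C2 has covered 30% of the way to its product bond order.

Where do these saddle points stand along the way? The transition state is early in all four paths.

Now the heights of the saddle points. I fix the convention: unless something else is named, an energy here is an electronic energy at ωB97M-V/def2-TZVP on geometries from B3LYP-D3(BJ)/def2-SVP in the gas phase and a barrier is counted from the separated molecules. The calculation lines the four up, in rising order of the barrier in electronic energy above the separated molecules at ωB97M-V/def2-TZVP//B3LYP-D3(BJ)/def2-SVP in the gas phase: path 3, 13.5 kcal/mol; path 4, 17.2 kcal/mol; path 1, 18.5 kcal/mol; path 2, 20.4 kcal/mol. Across the four I note a range of 6.9 kcal/mol between the lowest and the highest value of the barrier in electronic energy above the separated molecules at ωB97M-V/def2-TZVP//B3LYP-D3(BJ)/def2-SVP in the gas phase in the series.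

I take the two paths that share C6-C4 and C3-C2. Here path 3 is favoured over path 4, of the paths computed. In numbers, the barrier in electronic energy above the separated molecules at ωB97M-V/def2-TZVP//B3LYP-D3(BJ)/def2-SVP in the gas phase of path 4 lies 3.7 kcal/mol above that of path 3. I set path 3 beside the other pairing as well. The barrier in electronic energy above the separated molecules at ωB97M-V/def2-TZVP//B3LYP-D3(BJ)/def2-SVP in the gas phase of path 1 lies 5.0 kcal/mol above that of path 3. The barrier in electronic energy above the separated molecules at ωB97M-V/def2-TZVP//B3LYP-D3(BJ)/def2-SVP in the gas phase of path 2 lies 6.9 kcal/mol above that of path 3.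

Now the four products. In rising order of the reaction energy in electronic energy between the separate, relaxed molecules of the two sides at ωB97M-V/def2-TZVP//B3LYP-D3(BJ)/def2-SVP in the gas phase: path 4, -44.0 kcal/mol; path 2, -42.9 kcal/mol, and path 3, -42.7 kcal/mol, about the same; path 1, -38.2 kcal/mol.

Does the reaction energy go along with the barrier here?

Among the four paths, in three of the five pairs that differ in both, the lower barrier in electronic energy above the separated molecules at ωB97M-V/def2-TZVP//B3LYP-D3(BJ)/def2-SVP in the gas phase goes with the lower reaction energy between the separate, relaxed molecules of the two sides, in the other two with the higher: the two do not go one way together; in one further pair the barrier differs though the reaction energy does not.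

I come back to the barriers once more. The calculation also has a 5.0 kcal/mol barrier in electronic energy above the separated molecules at B3LYP-D3(BJ)/def2-SVP in the gas phase on path 3. Beside it stands a 9.1 kcal/mol barrier in electronic energy above the separated molecules at B3LYP-D3(BJ)/def2-SVP in the gas phase on path 4.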